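The forecaster could see the structures of the two molecules and of the product, the bonds that change, the level and the medium, and it could see no number of the calculation. The reaction as drawn is `C1CC1[C:2]([CH:1]=[CH2:6])=[CH2:5].C/[CH:4]=[CH:8]/[N+](=O)[O-]>>C[C@H:4]1[CH2:5][C:2](C2CC2)=[CH:1][CH2:6][C@@H:8]1[N+](=O)[O-]`. As drawn, from left to right, this step is a Diels-Alder reaction. Partner A is `[CH2:6]=[CH:1][C:2](=[CH2:5])C1CC1`, which bears C1, C2, C5 and C6, and partner B is `C/[CH:4]=[CH:8]/[N+](=O)[O-]`, which bears C4 and C8.

Partner A carries a cyclopropyl group on C2, and C5 and C6 are the two ends of its four-carbon chain. Partner B carries a methyl group on C4 and a nitro group on C8. Two bonds form, C6-C8 and C5-C4, and they close a six-membered ring. C1-C2 rises to a double bond, while C6-C1, C2-C5 and C8-C4 each drop to a single bond. The transition state in question is endo, with six reacting atoms in its ring.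

The forecaster reasoned that the nitro group would make C4 the most electron-poor site. The cyclopropyl group on C2 was thought to raise the electron density most at C5. The forecaster judged the pairing of C5 with C4 to be the main electronic interaction. The forecaster expected C5-C4 to be far advanced and C6-C8 to lag behind it. The methyl group on C4 was thought to lengthen C5-C4 slightly. The forecaster reasoned that the methyl group would push the barrier up a little, while the cyclopropyl group would lower it by narrowing the frontier orbital gap. The forecaster expected the barrier to end somewhat below that of an unactivated diene with a plain acceptor-substituted alkene. The forecaster expected the forming bonds to be still long overall and the transition state to lie on the early side of the path.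

Now the calculation. Here the level is ωB97M-V/def2-TZVP//B3LYP-D3(BJ)/def2-SVP in the gas phase, energies are told in electronic energy and a barrier is measured from the separated molecules, save where something else is named. The path has a single stage, and its saddle point carries a single imaginary frequency of 421i cm-1. The optimised structure has C6-C8 measuring 2.44 Å at the transition state, and the forecast of 2.62 Å for C6-C8 came out 0.18 Å too long. At the other forming bond, the saddle point has C5-C4 measuring 2.11 Å. The forecast of 2.15 Å for C5-C4 came out 0.04 Å too long, which counts as a hit. The two bonds then reach C6-C8 measuring 1.54 Å at the product end of the path and C5-C4 measuring 1.55 Å.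

How far have the bonds come at the saddle point? Charges are IAO charges and bond orders are Wiberg bond orders in the IAO basis, at B3LYP-D3(BJ)/def2-SVP. The forming pair appears as C6-C8 with a bond order of 0.24 at the transition state and C5-C4 with a bond order of 0.43. Within the four-carbon chain the same structure has C6-C1 with a bond order of 1.62, C1-C2 with a bond order of 1.28 and C2-C5 with a bond order of 1.43. Partner B contributes C8-C4 with a bond order of 1.42. As a share of the whole change, C6-C8 has covered 24% of the way to its product bond order, and C5-C4 has covered 44% of the way to its product bond order. On average the two forming bonds stand at 34% of their change in bond order. The blind forecast that the transition state would be early holds: the transition state is early. Along the path C6-C8 lags behind C5-C4, and the structure carries a synchronicity of 0.71 at the transition state. Of the stretching of the two forming bonds in the imaginary mode, C5-C4 makes up 63%.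

The energies remain. Over the whole step the calculation gives a reaction energy that comes to -50.0 kcal/mol in electronic energy between the separate, relaxed molecules of the two sides at ωB97M-V/def2-TZVP//B3LYP-D3(BJ)/def2-SVP in the gas phase. The climb can be taken apart at the geometry level: the 17.7 kcal/mol of electronic energy to distort partner A, the 12.6 kcal/mol of electronic energy to distort partner B and the electronic interaction energy of -22.3 kcal/mol between them add up to the barrier of 8.0 kcal/mol in electronic energy above the separated molecules at B3LYP-D3(BJ)/def2-SVP in the gas phase. Between the two partners, the electronic distortion energy of partner B at B3LYP-D3(BJ)/def2-SVP in the gas phase, 12.6 kcal/mol, is smaller than that of partner A, 17.7 kcal/mol. The step as a whole has a barrier that comes to 15.7 kcal/mol in electronic energy above the separated molecules at ωB97M-V/def2-TZVP//B3LYP-D3(BJ)/def2-SVP in the gas phase. The blind forecast of 17.5 kcal/mol for the barrier in electronic energy above the separated molecules at ωB97M-V/def2-TZVP//B3LYP-D3(BJ)/def2-SVP in the gas phase came out 1.8 kcal/mol too high, which counts as a hit.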